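Which bonds have to be made and broken in `CC[C:1]#[N+:2][CH2-:9].CS[CH:6]=[CH2:7]>>CC[C:1]1=[N:2][CH2:9][CH2:7][C@H:6]1SC`?

As drawn, from left to right, this step is a 1,3-dipolar cycloaddition of a nitrile ylide to an alkene. Two bonds have to be made, C1-C6 and C9-C7, and none is broken. The ylide carries an ethyl group on C1, a triple bond from C1 to N2, and a methylene end at C9 attached to N2, with the formal plus charge on N2 and the formal minus charge on C9. The alkene is methyl vinyl sulfide, whose C6 bears the methylthio group and whose C7 is the terminal methylene. C6-C7 drops to a single bond. In the product C1 and N2 are joined by a double bond, and the formal charges are gone. That product holds a five-membered ring of C1, N2, C9, C7 and C6, in which C6 is a stereocentre carrying the methylthio group and a hydrogen.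

Every barrier here is an electronic energy at B3LYP-D3(BJ)/def2-SVP; each barrier stands above the separated molecules; a solvent model enters by single points alone, on the geometries optimised in the gas phase. From the gas phase to a conductor-like polarizable continuum model of toluene this step's barrier goes from 4.2 kcal/mol to 5.2 kcal/mol: a change of +1.0 kcal/mol. Looking at all 166 counted steps of this class, the barrier shifts by a median of +1.0 kcal/mol, in eight of ten steps by +0.5 kcal/mol to +1.5 kcal/mol; this step, itself counted, lies within that span. When a further step of the class is taken up, its barrier in the gas phase plus 1.0 kcal/mol stands for the one in the conductor-like model of toluene, plus or minus 0.5 kcal/mol, the span's greatest distance from the median; that margin is on the change of medium alone. Put to this step, the rule gives 4.2 kcal/mol plus 1.0 kcal/mol, or 5.2 kcal/mol: to the tenth the barrier computed in the conductor-like model of toluene; without the 1.0 kcal/mol of the rule the gap is 1.0 kcal/mol.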